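What changes at the labelled atoms in the step `COC(=O)[C:6]1=[C:10](c2ccc(Br)cc2)[N:9](C)[C:2](=[O:1])[C:8]1=[O:5]>>COC(=O)[C:6](/[C:10](c1ccc(Br)cc1)=[N:9]/C)=[C:8]=[O:5].[C-:2]#[O+:1]`, and what barrier does it carry in each of two kinds of calculation?

The bonds to break are N9-C2 and C2-C8; what has to be made is added bond order in N9-C10, C8-C6 and C2-O1, each between atoms that stay joined. As drawn, from left to right, this step is a loss of carbon monoxide from a pyrrole-2,3-dione to an imidoylketene.

The reactant is a five-membered ring of C6, C10, N9, C2 and C8: one nitrogen and four carbons. C6 and C10 share the one carbon-carbon double bond of the ring. Two carbonyl groups stand side by side: C2 bears O1 and is bonded to N9, giving the ring its amide group, while C8 bears O5 and is bonded to C6, giving it a ketone group. N9 carries a methyl group, C10 a bromophenyl group with the bromine para to the ring bond, and C6 a methyl ester group. No atom of the ring carries hydrogen.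

C2 is tied to the ring by N9-C2 and C2-C8 alone, and both are lost, so C2 departs with O1 as carbon monoxide. C2-O1 rises to a triple bond, with a formal negative charge on C2 and a formal positive charge on O1. The ring opens to a chain. In it, N9-C10 rises to a double bond, an imine with the methyl group on N9 and the bromophenyl group on C10. C6-C10 drops to a single bond. C8-C6 rises to a double bond, and with C8-O5, drawn double on both sides, this gives the ketene unit, whose C6 bears the ester group.

The geometries come from B3LYP-D3(BJ)/def2-SVP; the barriers, electronic energies in the gas phase, count from the reactant at its lowest located minimum. This step's barrier is 45.7 kcal/mol at B3LYP-D3(BJ)/def2-SVP and 42.5 kcal/mol at ωB97M-V/def2-TZVP: it moves by -3.2 kcal/mol. For that change the class's median is -2.7 kcal/mol over 125 steps computed alike; eight of ten lie between -3.6 kcal/mol and -1.7 kcal/mol; this step lies inside that span. Add the class's median to a barrier at B3LYP-D3(BJ)/def2-SVP: in eight of ten or more of these steps the sum lay within 1.0 kcal/mol of the barrier at ωB97M-V/def2-TZVP; on a next step of the class allow for as much. On this step itself 45.7 kcal/mol with the median added gives 43.0 kcal/mol, 0.5 kcal/mol from the 42.5 kcal/mol at ωB97M-V/def2-TZVP: within that allowance; taken as it is, the barrier at B3LYP-D3(BJ)/def2-SVP misses that at ωB97M-V/def2-TZVP by 3.2 kcal/mol; this step is itself among the 125 steps counted.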